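Which bonds have to be made and broken in `[CH2:3]=[O+:5][O-:9].O=[N+]([O-])/[CH:2]=[CH:4]/C1CC1>>O=[N+]([O-])[C@@H:2]1[O:9][O:5][CH2:3][C@H:4]1C1CC1`? C3-C4 forms and O9-C2 forms. The step drawn here, read from left to right, is a 1,3-dipolar cycloaddition of a carbonyl oxide to an alkene. What are you looking at on the left? One molecule, `[CH2:3]=[O+:5][O-:9]`, is the carbonyl oxide, a chain of three atoms: C3 carries two hydrogens and is drawn double to O5, which holds the positive charge, and O9 at the other end holds the negative one. The other, `O=[N+]([O-])/[CH:2]=[CH:4]/C1CC1`, is a nitroalkene with a double bond between C2 and C4, drawn trans. What sits on those two carbons? C2 bears the nitro group and one hydrogen; C4 bears the cyclopropyl ring and one hydrogen. Now turn to the right-hand side. The product, `O=[N+]([O-])[C@@H:2]1[O:9][O:5][CH2:3][C@H:4]1C1CC1`, is a cyclic peroxide with a five-membered ring. You can trace that ring from C2 through O9, O5 and C3 to C4, which closes it by its bond to C2. And what of the two double bonds on the left? C3-O5 drops to a single bond. C4-C2 drops to a single bond. O5 and O9 carry no formal charge on this side, and C2 and C4 are drawn as stereocentres.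

A reaction energy is the difference between the separate, relaxed molecules of the two sides; only the level of the energy changes: the geometries are those of B3LYP-D3(BJ)/def2-SVP; the energies are electronic, in the gas phase. At B3LYP-D3(BJ)/def2-SVP this step's reaction energy is -64.9 kcal/mol; at B3LYP-D3(BJ)/def2-TZVP it is -57.2 kcal/mol; that is a shift of +7.7 kcal/mol. Within the class, over 241 counted steps, shifts run from +6.5 kcal/mol to +8.1 kcal/mol in eight cases of ten, with a median of +7.1 kcal/mol; this step is among those counted and lies inside that span. With a further step of this class in hand, the reaction energy at B3LYP-D3(BJ)/def2-TZVP is estimated as the one at B3LYP-D3(BJ)/def2-SVP plus 7.1 kcal/mol, give or take 1.0 kcal/mol (how far the span above reaches from its median); that margin is on the change of level alone. On this step: -64.9 kcal/mol plus 7.1 kcal/mol gives -57.8 kcal/mol; the calculation at B3LYP-D3(BJ)/def2-TZVP has -57.2 kcal/mol, 0.6 kcal/mol away, inside the margin. With the geometries unchanged, a better level, ωB97M-V/def2-TZVP, gives this step a reaction energy of -68.9 kcal/mol.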